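The bonds to be made and broken can be read off the labelled reaction `[CH:6]#[N+:1][NH-:3].CC[C:7]#[C:2]C(=O)OC>>CC[c:7]1[cH:6][n:1][nH:3][c:2]1C(=O)OC`. As drawn, from left to right, this step is a 1,3-dipolar cycloaddition of a nitrile imine to an alkyne. Two bonds have to be made, C6-C7 and N3-C2, each joining an end of one molecule to an end of the other. The nitrile imine `[CH:6]#[N+:1][NH-:3]` is a chain of three heavy atoms, C6, N1 and N3. C6 is a terminal carbon that bears one hydrogen and is joined to N1 by a triple bond. N1 bears no hydrogen and carries the formal positive charge. N3 bears one hydrogen, carries the formal negative charge and is joined to N1 by a single bond. The alkyne `CC[C:7]#[C:2]C(=O)OC` has an internal triple bond between C7 and C2, and its two ends carry different groups: C7 bears an ethyl group, and C2 bears a methyl ester group, attached through its carbonyl carbon. As drawn, the hydrogen-bearing carbon C6 pairs with the ethyl-bearing C7, and N3 pairs with the ester-bearing C2. Nothing has to come apart completely, as both molecules stay in one piece: in a drawing with alternating bonds, C6-N1 drops to a double bond and C7-C2 drops to a double bond. The product `CC[c:7]1[cH:6][n:1][nH:3][c:2]1C(=O)OC` is a neutral pyrazole, a five-membered ring closed by the new bonds C6-C7 and N3-C2, in which the formal charges of the nitrile imine are gone and the hydrogen on N3 remains. Both barriers are electronic energies in the gas phase, counted from the separated molecules, on geometries from B3LYP-D3(BJ)/def2-SVP. +3.2 kcal/mol: by so much this step's barrier moves from B3LYP-D3(BJ)/def2-SVP, 4.0 kcal/mol, to ωB97M-V/def2-TZVP, 7.2 kcal/mol. Its class, 103 steps computed alike, has a median of +3.5 kcal/mol for that change, with eight of ten from +2.6 kcal/mol to +4.8 kcal/mol: this step lies inside that span. A next step of this class computed alike: its barrier at B3LYP-D3(BJ)/def2-SVP plus the class's median, give or take 1.3 kcal/mol, is what to expect at ωB97M-V/def2-TZVP: it held in eight of ten or more of these steps. Held against this step: the sum, 7.5 kcal/mol, lies 0.3 kcal/mol from the barrier at ωB97M-V/def2-TZVP, 7.2 kcal/mol: inside the allowance.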